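Look at the step on the board: `c1(cc2ccccc2cc1)/[CH:1]=[CH:2]/[C:8](c1c(cccc1)[N+](=O)[O-])=O.C([S-:3])CO>>c1cc([C@H:1]([S:3]CCO)/[CH:2]=[C:8](\c2ccccc2[N+]([O-])=O)[O-])cc2ccccc12`. The forecaster reasoned that a thiolate in the gas phase would be a strong, soft nucleophile. The forecaster saw the drawings, the bonds that change, the method and what was asked, and no number.

What can you read off the drawing yourself? Call the neutral molecule the substrate and the sulfur anion the hydroxyethanethiolate. Between the two sides C1-S3 forms, C2-C1 and the carbonyl bond of C8 drop to single bonds and C8-C2 turns into a double bond. In the product the negative charge is drawn on the oxygen of C8. The aryl ring on C8 carries a nitro group, and C1 carries a naphthyl group. This is a conjugate addition of a thiolate to an unsaturated carbonyl compound.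

How would the barrier look from there? The forecaster reasoned that the gas phase would remove the main source of a barrier. The forecaster argued that the nitro group would help to hold the charge of the developing enolate. It thought that this help would come mostly through induction and electrostatics, since the ring should be twisted out of the carbonyl plane. The forecaster judged that the naphthyl group on C1 would cost some conjugation.

What would keep a barrier in place at all? The forecaster pictured the anion bound to the substrate before the attack, with contacts to the nitro group and to aryl and vinyl hydrogens. It reasoned that this binding would be partly given up as sulfur moved toward C1, so the barrier would not vanish. It assumed that charge passing from a well-held anion to a delocalized enolate would give the step a favourable driving force. The forecaster concluded that the transition state should be early, with the forming C1-S3 bond long against its length in the product.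

Now for the calculation. The neural network potential OrbMol v2 supplied both geometries and energies. The potential aims to copy ωB97M-V/def2-TZVPD. Geometries and energies both carry a correction from a small network trained on similar steps at the potential's target DFT level. Counting starts at the two partners' complex, with gas-phase electronic energy.

What is the barrier, then? The computation yields an activation barrier of 1.1 kcal/mol. The blind forecast of 6.0 kcal/mol for the barrier lies 4.9 kcal/mol over the calculated value. And the energy of the whole step? Next comes a reaction energy of -2.2 kcal/mol between the minima at either end. The barrier is counted from one arrangement and conformer of the partners, and a lower one is not ruled out.

Now look at the saddle point itself. GFN2-xTB yielded charges and Wiberg bond orders. How has the charge shifted? The substrate has taken up electron density at the transition state, and the hydroxyethanethiolate has given up electron density at the saddle point. How far have the bonds come? You read C1-S3 with a bond order of 0.28 at the saddle, C2-C1 with a bond order of 1.52 and C8-C2 with a bond order of 1.21.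

And the distance from sulfur to C1? For comparison, the calculation places C1-S3 at 1.96 Å at the path's end. The saddle point itself has a C1-S3 distance of 2.56 Å at the transition state. The guess of 2.50 Å for C1-S3 is 0.06 Å shorter than the calculated value. In one direction, forward or back, the barrier lies near the error of the method. The saddle point lies below the separated partners.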